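Start with the groups on the reacting atoms in `C[SiH:4](C)[CH2:7]/[CH:1]=[CH:3]/Oc1ccccc1>>C[SiH:4](C)[C@H:3](Oc1ccccc1)[CH:1]=[CH2:7]`. As drawn, from left to right, this step is a 1,3-silyl shift of an allylsilane. The reactant `C[SiH:4](C)[CH2:7]/[CH:1]=[CH:3]/Oc1ccccc1` is a chain of three carbons with silicon at one end and oxygen at the other. Si4 carries two methyl groups and one hydrogen, and its fourth bond goes to C7. C7 is a methylene carbon with two hydrogens, and it links the silicon to C1. C1 bears one hydrogen and is double-bonded to C3. C3 bears one hydrogen and a phenoxy group, joined through the oxygen. As drawn, C7 and the phenoxy oxygen stand trans across the double bond. The two methyl groups, the hydrogen on silicon and the phenyl ring all stay as they are, with their bonds unchanged.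

The silicon leaves one end of the chain for the other end. Si4-C7 breaks and Si4-C3 forms, one bond lost and one bond made. The double bond changes places along the same three carbons: C1-C3 drops to a single bond, and C7-C1 rises to a double bond. In the product `[CH2:7]=[CH:1][C@@H:3](Oc1ccccc1)[SiH:4](C)C`, C7 is the terminal methylene of a new vinyl group, and C3 bears silicon, oxygen, hydrogen and that vinyl group. Those are four different groups, which makes C3 a stereocentre, drawn as one enantiomer. The reactant has no stereocentre.

On geometries from B3LYP-D3(BJ)/def2-SVP throughout: electronic energies in the gas phase, with barriers from the reactant at its lowest located minimum. This step's barrier is 55.9 kcal/mol at B3LYP/def2-SVP and 53.1 kcal/mol at B3LYP-D3(BJ)/def2-SVP: it moves by -2.8 kcal/mol. Over 138 steps of the class, computed alike, that change has a median of -1.6 kcal/mol; its middle eight tenths run from -2.6 kcal/mol to -0.4 kcal/mol: this step lies under the lower end of that span. What to allow for on a next step of this class computed alike: 1.2 kcal/mol around the barrier at B3LYP/def2-SVP with the class's median added, as in eight of ten or more of these steps. For this step too the sum came within the allowance: 54.3 kcal/mol, 1.2 kcal/mol from its barrier at B3LYP-D3(BJ)/def2-SVP; that allowance is the span's longer side: a step can lie beyond the nearer end of the span and within the allowance; without the median added the miss is 2.8 kcal/mol; this step is one of the 138 steps counted.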